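A: Start with the bonds in this step between an aryl bromide and a copper complex: `O=C(CCC(=O)c1ccccc1)Nc1nc2c[c:3]([Br:2])c(F)cc2s1.[Cu:4]<-1([N:5]2C(CCC2)=[O:6])<-[NH](C)CC[NH:1]1C>>[Cu:4]<-1(<-[NH](CC[NH:1]1C)C)([c:3]1c(cc2c(nc(s2)NC(CCC(c2ccccc2)=O)=O)c1)F)([Br:2])[N:5]1C(=[O:6])CCC1`

B: As the drawing has it, Cu4-C3 and Cu4-Br2 form while C3-Br2 breaks. What happens here is the cleavage of an aryl-halogen bond at a neutral copper complex, an oxidative addition.

A: Read me the aryl bromide.

B: It is a benzothiazole. C3 carries Br2, the ring carbon beside C3 carries fluorine, and the thiazole ring carries an amide whose chain ends in a phenyl ketone. The geometries and energies were obtained with the neural network potential OrbMol v2.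

A: What sits on the metal?

B: In the starting complex Cu4 carries dimethylethylenediamine and a deprotonated pyrrolidinone. N5 is the ring nitrogen on Cu4, and O6 is the carbonyl oxygen of that same ring. H1 sits on a diamine nitrogen that also bears a methyl group. In the end drawing, the diamine and N5 are still on Cu4.

A: Does the aryl halide already sit on Cu4?

B: The aryl halide is not yet bound to Cu4 at the start, and its approach is part of the climb.

A: Are the partners treated apart or as a pair?

B: The two molecules make up one complex at the start.

A: What about the spin?

B: The complex was taken as a singlet at all three points.

A: How far does the breaking bond stretch?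

B: C3-Br2 moves from 1.88 Å in the reactant form to 2.18 Å in the transition structure and to 2.83 Å in the product form.

A: And the bonds around the metal?

B: Cu4-C3 goes from 2.06 Å at the saddle to 1.90 Å in the product form. At the saddle point Cu4-Br2 is 2.37 Å, in the product form 2.30 Å. Cu4-N5 is 1.99 Å at the transition state and 1.92 Å in the product form.

A: What do the angles at Cu4 do?

B: At the saddle point the angle C3-Cu4-Br2 is 59°, in the product form 84°. The angle N5-Cu4-C3 passes from 98° at the saddle point to 86° in the product form.

A: Does H1 stay near O6 throughout?

B: In the reactant form the distance H1···O6 is 1.9 Å, at the transition state 1.8 Å, in the product form 1.8 Å.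

A: On to the energies, then.

B: OrbMol v2 imitates ωB97M-V/def2-TZVPD, and a small network taught at this level on like steps corrected its electronic energies.

A: Where do we set the zero, and what does the climb come to?

B: Gas-phase electronic energy is meant, counted from the starting minimum. This step has a 12.3 kcal/mol barrier. Only one starting conformer and arrangement of the partners was followed.

A: And where does it end?

B: Counted from the start, the final form is 4.8 kcal/mol higher. That leaves a return barrier of 7.5 kcal/mol. Copper holds one nitrogen of the chelating ligand only loosely at the end of this step.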